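In the reaction `N#C[C:1]#[N+:4][O-:9].O=C1C=C(F)C(=O)[CH:5]=[CH:6]1>>N#C[C:1]1=[N:4][O:9][C@@H:6]2C(=O)C=C(F)C(=O)[C@H:5]12`, a cyano group sits on C1 of the nitrile oxide on the left, and each of the reacting carbons C5 and C6 of the fluorobenzoquinone carries one hydrogen and stands next to a ring carbonyl group. As drawn, from left to right, this step is a 1,3-dipolar cycloaddition of a nitrile oxide to an alkene. The nitrile oxide is an open chain of the cyano group, C1, N4 and O9, with a formal positive charge on N4 and a formal negative charge on O9. Its partner is a six-membered ring with two carbonyl groups at opposite corners and two carbon-carbon double bonds. C5 and C6 are the atoms of one of these double bonds, and the fluorine sits on the other, on the carbon beside the carbonyl group that is bonded to C5. The product is a single bicyclic molecule, in which a new five-membered ring of C1, N4, O9, C6 and C5 shares the C5-C6 edge with the six-membered ring. C1-C5 is a new bond, and O9-C6 is a new bond. C5-C6 drops to a single bond. C1-N4, triple on the left, is a double bond on the right, and the formal charges on N4 and O9 are gone. No drawn bond breaks. C5 and C6 are stereocentres in the product. By reaction energy is meant the difference between the separate, relaxed molecules of the two sides; electronic energies in the gas phase are used throughout; both levels are run on one set of geometries, from B3LYP-D3(BJ)/def2-SVP. For this step the calculation gives a reaction energy of -23.6 kcal/mol at B3LYP/def2-SVP and of -30.1 kcal/mol at B3LYP-D3(BJ)/def2-SVP; that is a shift of -6.5 kcal/mol. For this class (1,539 counted steps), the shift has its median at -7.3 kcal/mol; -8.8 kcal/mol to -5.9 kcal/mol holds eight of ten; this step, one of those counted, lies inside that span. For a further step of this class, its reaction energy at B3LYP/def2-SVP less 7.3 kcal/mol stands for the one at B3LYP-D3(BJ)/def2-SVP, give or take 1.5 kcal/mol, that span's farthest reach from its median; it is the shift's spread that the margin measures: how near either level comes to the true value is another matter. Worked on this step, -23.6 kcal/mol less 7.3 kcal/mol makes -30.9 kcal/mol; the calculation at B3LYP-D3(BJ)/def2-SVP has -30.1 kcal/mol, a gap of 0.8 kcal/mol, inside the margin. With the geometries unchanged, a better level, ωB97M-V/def2-TZVP, gives this step a reaction energy of -40.6 kcal/mol.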